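Which bonds change between which atoms in `CC[C:1]#[N+:8][CH2-:5].CC[CH:2]=[C:9](C)C>>CC[C:1]1=[N:8][CH2:5][C@@H:2](CC)[C:9]1(C)C`, and what does each reacting atom carry? As drawn, from left to right, this step is a 1,3-dipolar cycloaddition of a nitrile ylide to an alkene. Two bonds have to be made, C1-C9 and C5-C2, and none has to be broken outright. C2-C9 drops to a single bond. In the ylide `CC[C:1]#[N+:8][CH2-:5]`, C1 carries an ethyl group and is triply bonded to N8, which bears the formal positive charge. C5 is a methylene end, bonded to N8, and bears the formal negative charge. The alkene `CC[CH:2]=[C:9](C)C` has its double bond between C2 and C9; C2 carries one hydrogen and an ethyl group, and C9 carries two methyl groups. The ylide carbon with the ethyl group meets the alkene carbon with two methyl groups, and the methylene end meets the alkene carbon with one hydrogen. The product `CC[C:1]1=[N:8][CH2:5][C@@H:2](CC)[C:9]1(C)C` is a five-membered ring of C1, N8, C5, C2 and C9, with no formal charges. The carbon-nitrogen triple bond of the ylide is drawn there as a double bond. C2 is drawn as a stereocentre of one configuration. Every barrier is taken from the separated molecules; all barriers rest on electronic energies from B3LYP-D3(BJ)/def2-SVP; every structure stays as optimised in the gas phase; a solvent model changes the energy alone. In the gas phase this step's barrier is 6.8 kcal/mol; in a conductor-like polarizable continuum model of acetonitrile it is 8.9 kcal/mol, a shift of +2.1 kcal/mol with the change of medium. With 166 steps of this class counted, the same change of medium shifts the barrier by +1.8 kcal/mol in the median, and by +0.8 kcal/mol to +2.7 kcal/mol in eight of ten; this step is one of the counted; it lies within that span. As for a further step of this class, the estimate of the barrier in the conductor-like model of acetonitrile is the value in the gas phase plus 1.8 kcal/mol, the margin being 1.0 kcal/mol (so far does the span reach from its median); what the margin covers is the shift's spread among the counted steps, not a model's error; with 1.0 kcal/mol of margin on 1.8 kcal/mol, eight cases of ten share the sign of the shift, while its size runs from +0.8 kcal/mol to +2.7 kcal/mol. Worked through for this step, 6.8 kcal/mol plus 1.8 kcal/mol equals 8.6 kcal/mol; the calculation in the conductor-like model of acetonitrile gives 8.9 kcal/mol; the two lie 0.3 kcal/mol apart, inside the margin; the barrier in the gas phase, left as it is, lies 2.1 kcal/mol from the value computed in the conductor-like model of acetonitrile.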